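Exam question: how high is the barrier of this step, and how does that number depend on where it is counted from, on the level of theory and on the medium?

One partner, `c1coc(/[CH:7]=[CH:2]/[CH:8]=[CH2:9])c1`, carries a furan ring on C7, at one end of the open chain of C7, C2, C8 and C9, and C9 is a bare methylene end. The other partner, `COC(=O)[CH:3]=[CH2:6]`, carries the ester group on C3, and C6 is its methylene end. The step as drawn is `c1coc(/[CH:7]=[CH:2]/[CH:8]=[CH2:9])c1.COC(=O)[CH:3]=[CH2:6]>>COC(=O)[C@@H:3]1[C@@H:7](c2ccco2)[CH:2]=[CH:8][CH2:9][CH2:6]1`. As drawn, from left to right, this step is a Diels-Alder reaction.

Two bonds form, C9-C6 and C7-C3, and a ring of six atoms closes. C8-C2 rises to a double bond, while C9-C8, C2-C7 and C6-C3 each drop to a single bond. The saddle point is exo, with the methoxycarbonyl group as the reference group, and s-cis.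

How high does this saddle point lie? From which minimum or limit is its height counted? What becomes of the number when the structures stay fixed and the energy method changes, and what does a continuum medium do to it?

As a convention for the answer, here the level is ωB97M-V/def2-TZVP//B3LYP-D3(BJ)/def2-SVP in the gas phase, energies are told in electronic energy and a barrier is measured from the separated molecules, save where something else is named. The calculation arrives at a barrier that comes to 16.1 kcal/mol in electronic energy above the separated molecules at ωB97M-V/def2-TZVP//B3LYP-D3(BJ)/def2-SVP in the gas phase.

The same saddle point carries a barrier that comes to 19.4 kcal/mol in electronic energy above the complex of the two partners at ωB97M-V/def2-TZVP//B3LYP-D3(BJ)/def2-SVP in the gas phase. The two zeros lie apart: counted from the complex of the two partners the barrier in electronic energy at B3LYP-D3(BJ)/def2-SVP in the gas phase is 4.9 kcal/mol higher than counted from the separated molecules. Keep basis-set superposition in mind: with a double-zeta basis, partners that sit close use each other's basis functions, so the complex and the saddle point both come out a few kcal/mol too low relative to the separated molecules.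

Now the same structures go through several methods. One set of structures, the saddle point and the minima on both sides as optimised at B3LYP-D3(BJ)/def2-SVP, gives a barrier in electronic energy above the separated molecules in the gas phase of 8.2 kcal/mol at B3LYP-D3(BJ)/def2-SVP, 11.5 kcal/mol at M06-2X/6-31G(d), 15.2 kcal/mol at M06-2X/def2-TZVP, 16.0 kcal/mol at ωB97X-D/def2-TZVP and 16.1 kcal/mol at ωB97M-V/def2-TZVP.

Each method then has its shift against the method of the geometries. With B3LYP-D3(BJ)/def2-SVP as the reference, M06-2X/6-31G(d)//B3LYP-D3(BJ)/def2-SVP gives a barrier, counted from the separated molecules, that is 3.3 kcal/mol higher, in electronic energy in the gas phase. Likewise, with B3LYP-D3(BJ)/def2-SVP as the reference, M06-2X/def2-TZVP//B3LYP-D3(BJ)/def2-SVP gives a barrier, counted from the separated molecules, that is 7.0 kcal/mol higher, in electronic energy in the gas phase. In the same way, with B3LYP-D3(BJ)/def2-SVP as the reference, ωB97X-D/def2-TZVP//B3LYP-D3(BJ)/def2-SVP gives a barrier, counted from the separated molecules, that is 7.8 kcal/mol higher, in electronic energy in the gas phase.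

What does a continuum medium do to the barrier? The barrier, counted from the separated molecules, moves by 0.6 kcal/mol on the way from the gas phase into a conductor-like polarizable continuum model of acetonitrile, at B3LYP-D3(BJ)/def2-SVP, in electronic energy: the two values count as about the same. With the second model of that medium, the barrier, counted from the separated molecules, moves by 0.2 kcal/mol on the way from the gas phase into the SMD (solvation model based on density) continuum model of acetonitrile, at B3LYP-D3(BJ)/def2-SVP, in electronic energy: the two values count as about the same. Turning to the other medium, the barrier, counted from the separated molecules, moves by 0.3 kcal/mol on the way from the gas phase into a conductor-like polarizable continuum model of toluene, at B3LYP-D3(BJ)/def2-SVP, in electronic energy: the two values count as about the same. Its second model completes the series: the barrier, counted from the separated molecules, moves by 0.4 kcal/mol on the way from the gas phase into the SMD (solvation model based on density) continuum model of toluene, at B3LYP-D3(BJ)/def2-SVP, in electronic energy: the two values count as about the same.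

Where does the step lead? The path ends with a reaction energy that comes to -39.1 kcal/mol in electronic energy between the minima at the two ends of the path at ωB97M-V/def2-TZVP//B3LYP-D3(BJ)/def2-SVP in the gas phase. The geometries' own method shows a reaction energy that comes to -33.6 kcal/mol in electronic energy between the minima at the two ends of the path at B3LYP-D3(BJ)/def2-SVP in the gas phase.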